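`C[C:4]#[N+:8][O-:9].O=C1CC[CH:7]=[C:5]1Br`

The ring in which the bonds change has five atoms at the saddle point: C4, N8, O9, C7 and C5, in the step `C[C:4]#[N+:8][O-:9].O=C1CC[CH:7]=[C:5]1Br>>C[C:4]1=[N:8][O:9][C@@H:7]2CCC(=O)[C@:5]12Br`. Read round from C4, it runs through N8, O9, C7 and C5 and closes back on C4. Three of its links are bonds already drawn in the reactants, and two are new.

Where do the five atoms come from? C4, N8 and O9 belong to `C[C:4]#[N+:8][O-:9]`. C4 carries a methyl group and a triple bond to N8, N8 bears a formal positive charge, and O9, singly bonded to N8, bears a formal negative charge. C5 and C7 are the two ends of the double bond in `O=C1CC[CH:7]=[C:5]1Br`, a ring of five carbons with a ketone group. C5 carries the bromine and is bonded to the carbonyl carbon. C7 carries a hydrogen and is bonded to a methylene group.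

Which end meets which? C4-C5 forms, so the carbon of the methyl-bearing partner binds the carbon that holds bromine. O9-C7 forms, so the oxygen binds the carbon that holds hydrogen.

What becomes of the multiple bonds? C4-N8 drops to a double bond, and C5-C7 drops to a single bond. N8 and O9 are neutral as drawn in `C[C:4]1=[N:8][O:9][C@@H:7]2CCC(=O)[C@:5]12Br`, where two rings share C5-C7. The bromine stays on C5, which now has bonds to C4, C7, the carbonyl carbon and bromine.

How high is the barrier to this step, and how far does it differ from one surrounding to another?

No structure was relaxed in a solvent: each number there rests on single points at the gas-phase geometries and is set against the gas phase; energies are electronic, at B3LYP-D3(BJ)/def2-SVP, the barrier counted from the complex of the two partners; 0.5 kcal/mol or less counts as about the same. For this step the calculation finds a barrier of 17.4 kcal/mol in the gas phase. With the conductor-like model, acetonitrile lowers the barrier by 0.1 kcal/mol; toluene lowers it by 0.1 kcal/mol: both count as about the same as in the gas phase. With SMD, acetonitrile leaves the barrier unchanged to the tenth of a kcal/mol; toluene raises it by 0.6 kcal/mol: the first counts as about the same as in the gas phase. Between the conductor-like model and SMD the barrier differs most for toluene: by 0.7 kcal/mol, SMD's being the higher.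

By charge is meant the IAO charge. The labelled atoms are C4, N8 and O9 of the methyl-bearing partner and C5 and C7 of the ring ketone: C4-C5 and O9-C7 form, C4-N8 drops to a double bond, and C5-C7 drops to a single bond. Signs aside, the labelled atoms bear 0.15 e less charge at the transition state than at the reactant end of the path. In every 100 steps computed alike whose labelled atoms bear over 0.10 e less charge, signs aside, at the transition state, acetonitrile in the conductor-like model lowers the barrier in 31, raises it in 31 and leaves it about the same in 38: this step belongs to the 38 with about the same barrier; in SMD acetonitrile leaves this step's barrier about the same.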